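`CC(=O)c1ccc([C:2](=[O:9])[CH:8]=[C:3]=[O:1])cc1.[CH:5]#[CH:4]>>CC(=O)c1ccc(-[c:2]2[o:9][cH:5][cH:4][c:3](=[O:1])[cH:8]2)cc1`

`CC(=O)OC[C:2](=[O:9])[CH:8]=[C:3]=[O:1].[CH:5]#[CH:4]>>CC(=O)OC[c:2]1[o:9][cH:5][cH:4][c:3](=[O:1])[cH:8]1`

The two reactions drawn here belong to one class: read from left to right, each is a [4+2] cycloaddition of an alpha-oxoketene with an alkyne to a 4H-pyran-4-one.

The single change between the two structures is the group on C2: a 4-acetylphenyl group in the 4-acetylphenyl member, an acetoxymethyl group in the acetoxymethyl member. The 4-acetylphenyl member has C2 joined to a benzene ring that carries an acetyl group para to that link. The acetoxymethyl member has C2 joined to a methylene carbon, and that carbon bears the ester oxygen of an acetate.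

The rest of each alpha-oxoketene is shared: C2 is a ketone carbon bearing O9, C8 carries one hydrogen and links C2 to the ketene carbon C3, and O1 sits on C3. The partner in both members is acetylene, with C5 and C4 as its two carbons.

Two bonds form in each member: O9-C5 and C3-C4. None breaks. C5-C4 drops to a double bond, O9-C2 and C8-C3 each drop to a single bond, and C2-C8 rises to a double bond.

C2 forms neither new bond, but it is the direct neighbour of O9, one end of the new bond O9-C5. None of the atoms of the changed group gains or loses a bond, and the group stays on C2.

Each product holds a six-membered ring with one oxygen in it. Going round that ring: O9, C5, C4, C3, C8, C2. O1 stands outside it as the carbonyl oxygen on C3.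

The geometries come from B3LYP-D3(BJ)/def2-SVP for both levels; two barriers that lie 1.0 kcal/mol or less apart count as too close to call; all barriers here are electronic energies in the gas phase; for either member a barrier is the height above the separated molecules.

At B3LYP-D3(BJ)/def2-SVP one finds a barrier of 14.6 kcal/mol for the 4-acetylphenyl member and of 15.9 kcal/mol for the acetoxymethyl member; the gap is 1.3 kcal/mol, and the lower barrier is the 4-acetylphenyl member's.

At ωB97M-V/def2-TZVP the barrier is 22.5 kcal/mol for the 4-acetylphenyl member and 22.5 kcal/mol for the acetoxymethyl member, alike to the tenth and so too close to call.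

The change from B3LYP-D3(BJ)/def2-SVP to ωB97M-V/def2-TZVP moves the 4-acetylphenyl member's barrier by +7.9 kcal/mol and the acetoxymethyl member's by +6.6 kcal/mol; the gap between the two, counted as the acetoxymethyl member's barrier less the 4-acetylphenyl member's, changes from +1.3 kcal/mol to 0.0 kcal/mol, by 1.3 kcal/mol.

For the 299 pairs counted in this class, which 216 reactions make up, the median size of a barrier's move is 7.6 kcal/mol, that of a gap's move 0.5 kcal/mol; 0.9 kcal/mol or less is the move of eight gaps in ten; counted over the 196 pairs whose gap is called at B3LYP-D3(BJ)/def2-SVP: the same order at ωB97M-V/def2-TZVP in 168, the other order in none, too close to call in 28; the count takes in this pair too.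

When a further pair of the class is taken up, the gap at ωB97M-V/def2-TZVP is estimated as the gap at B3LYP-D3(BJ)/def2-SVP, plus or minus 0.9 kcal/mol in eight cases of ten; the barriers themselves move at least twice as far: 7.6 kcal/mol in the median against 0.5 kcal/mol; the 0.9 kcal/mol comes from the spread of the gaps' moves and says nothing of the error of either level.

Worked on this pair: a move of 1.3 kcal/mol, beyond the allowance of 0.9 kcal/mol; the 4-acetylphenyl member has the lower barrier at B3LYP-D3(BJ)/def2-SVP; at ωB97M-V/def2-TZVP the two are too close to call.

How often such an estimate holds was counted on some computed cases of the class; for further cases it may hold less often.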